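`C[C:2](C(C#N)C#N)([CH3:8])[N+:5](C)(C)[O-:7]`

On C2 of the reactant `C[C:2](C(C#N)C#N)([CH3:8])[N+:5](C)(C)[O-:7]` sit a methyl group, a dicyanomethyl group, the methyl carbon C8 and the nitrogen N5. N5 bears two further methyl groups and the oxygen O7, with a formal positive charge on N5 and a formal negative charge on O7. The step as drawn is `C[C:2](C(C#N)C#N)([CH3:8])[N+:5](C)(C)[O-:7]>>C[C:2](C(C#N)C#N)=[CH2:8].C[N:5](C)[OH:7]`. The step drawn here, read from left to right, is a Cope elimination.

Which molecules stand on the product side? One is `C[C:2](C(C#N)C#N)=[CH2:8]`, an alkene with C8 as its methylene end. The other is `C[N:5](C)[OH:7]`, a neutral molecule in which O7 carries the former H8 and both formal charges are gone.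

Which bonds are new, and which are gone? The atoms H8, C8, C2, N5 and O7 form one bonded chain in the reactant, with H8 at one end and O7 at the other. H8 passes from C8 to O7: H8-C8 breaks and H8-O7 forms. C2-N5 breaks as well, and C8-C2 rises to a double bond.

How close do the cyano groups stand to the reacting atoms? The central carbon of the dicyanomethyl group is bonded directly to C2, so each cyano carbon lies two bonds from C2 and three from C8 and N5.

Each reaction energy is taken between the separate, relaxed molecules of the two sides; the comparison is of electronic energies in the gas phase; both levels are run on one set of geometries, from B3LYP-D3(BJ)/def2-SVP.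

At B3LYP/def2-SVP this step's reaction energy is -2.4 kcal/mol; at B3LYP-D3(BJ)/def2-SVP it is 8.4 kcal/mol, a shift of +10.8 kcal/mol; so the reaction energy changes sign with the level.

In this class, with 81 steps counted, the shift has a median of +8.3 kcal/mol, eight of ten from +6.8 kcal/mol to +10.5 kcal/mol; this step, not one of those counted, lies over that span.

For a further step in this class, its reaction energy at B3LYP/def2-SVP plus 8.3 kcal/mol stands for the one at B3LYP-D3(BJ)/def2-SVP, give or take 2.2 kcal/mol, that span's farthest reach from its median; what the margin covers is the shift's spread among the counted steps, not the error of either level.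

Applied to this step, the rule turns -2.4 kcal/mol into 5.9 kcal/mol (plus 8.3 kcal/mol), where B3LYP-D3(BJ)/def2-SVP gives 8.4 kcal/mol; the difference, 2.5 kcal/mol, is outside the margin; if the 8.3 kcal/mol is left out, the gap comes to 10.8 kcal/mol.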